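What would strike someone who sees only `C[CH:7](C)[C:5](=[O:2])[CH:8]=[C:1]=N>>[H]/N=[C:1](\[CH:8]=[C:5]=[O:2])[CH:7](C)C`? The forecaster thought at once of a shift of the isopropyl carbon along a spine of three atoms. The forecaster pictured the pattern of double bonds as moving by one position.

What do the drawn structures say? In the reactant `C[CH:7](C)[C:5](=[O:2])[CH:8]=[C:1]=N` C7 is bonded to C5, which bears O2. In the product `[H]/N=[C:1](\[CH:8]=[C:5]=[O:2])[CH:7](C)C` C7 is bonded to C1, which bears the nitrogen. Between the two pictures C7-C1 forms and C7-C5 breaks. C7, C5, C8 and C1 make up a ring of four atoms at the saddle point.

How high did the forecaster expect the barrier to be? The forecaster reasoned that a whole carbon-carbon single bond would have to be given up with only partial return from the new one. It reasoned that the cumulene would have to bend for C1 to reach C7. The forecaster thought that C7 would carry some positive character, and that its two methyl groups should ease this somewhat. The forecaster concluded that the shift should cost more than a shift of a hydrogen or a heteroatom.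

Where did the forecaster expect the transition state to lie? The forecaster judged the two sides to be close in energy, so it expected a central transition state. The two partial bonds to C7 were expected to be stretched to alike lengths, with the breaking bond expected to be a little the shorter.

What does the geometry at the saddle point look like? The calculation gives lengths of 2.14 Å for C7-C1 and 2.06 Å for C7-C5 at the transition state.

How are bond orders and charges meant here? Throughout, bond orders are Wiberg bond orders in the IAO basis and charges are IAO charges, at B3LYP-D3(BJ)/def2-SVP on the data set's geometries. For the two partial bonds the calculation gives a bond order of 0.37 for C7-C1 at the transition state and a bond order of 0.40 for C7-C5. On each bond's share of its change: C7-C1 has made 37% of its change in bond order, and C7-C5 has made 59% of its change in bond order. The spine shows a bond order of 1.38 for C5-C8, a bond order of 1.90 for C5-O2 and a bond order of 1.27 for C8-C1. On the migrating carbon the calculation finds a charge of -0.21 e on C7, and on its two partners a charge of 0.41 e on C5 and a charge of 0.29 e on C1. By this measure, the forecaster's guess that C7 would carry some positive character does not hold.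

What about the energies? A convention comes before them: unless something else is named, an energy here is an electronic energy at B3LYP-D3/TZVP in the gas phase, and a barrier is counted from the reactant as the data set optimised it on its own. The RGD1 data set reports no path followed from this saddle point at a DFT level; it assigned the saddle point to this reaction with a trained classifier; the energies, at B3LYP-D3/TZVP, are the set's own, and the bond orders and charges are ours, at B3LYP-D3(BJ)/def2-SVP on the set's geometries. For the forward direction the calculation gives a barrier of 63.8 kcal/mol in electronic energy at B3LYP-D3/TZVP in the gas phase (above the reactant as the data set optimised it on its own). Between the two sides it gives a reaction energy in electronic energy at B3LYP-D3/TZVP in the gas phase (between the molecules of the two sides, each as the data set optimised it on its own) that comes to -1.1 kcal/mol. For the way back it gives a reverse barrier in electronic energy at B3LYP-D3/TZVP in the gas phase (above the product as the data set optimised it on its own) that comes to 64.9 kcal/mol.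

What became of the forecast, item by item? On the forming bond: the blind forecast of 2.05 Å for C7-C1 at the transition state was 0.09 Å too short, which counts as a hit. On the breaking bond: the forecast of 1.98 Å for C7-C5 was 0.08 Å too short, which counts as a hit. On the position of the transition state: the blind forecast that the transition state would be central holds: the transition state is central. On the barrier: the blind forecast of 36.0 kcal/mol for the barrier in electronic energy at B3LYP-D3/TZVP in the gas phase (above the reactant as the data set optimised it on its own) was 27.8 kcal/mol too low.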